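`Clc1ccc([C@H:3]([CH2:1][CH:8]=[CH2:4])[CH:5]=[CH2:2])cc1`

Six carbons make up the ring in which everything happens here: C3, C1, C8, C4, C2 and C5. In the starting material `Clc1ccc([C@H:3]([CH2:1][CH:8]=[CH2:4])[CH:5]=[CH2:2])cc1` they are a chain with a gap. C3 is the carbon that bears the chlorophenyl ring. It carries a vinyl group, C5 and C2, and an allyl group, C1, C8 and C4. The two terminal methylene carbons, C4 and C2, are not bonded to each other.

The product is `Clc1ccc(/[CH:3]=[CH:5]/[CH2:2][CH2:4][CH:8]=[CH2:1])cc1`. Reading the two structures side by side gives the list of changes. C4-C2 forms. C1-C3 breaks. C3-C5 rises to a double bond, which now stands next to the aryl ring. C8-C1 rises to a double bond as well and becomes the new terminal alkene. C4-C8 drops to a single bond, and C5-C2 drops to a single bond. Nothing outside the six carbons changes its connections; the chlorine and the aryl ring are carried along as they are. At the transition state the six reacting atoms close into a ring, and the calculation finds it as a chair.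

For somebody who wants to use this rearrangement, the open questions are practical ones. Does the molecule stop anywhere on the way, or does it go through in a single pass? Where on the path is the top of the hill? How do the new bond and the old bond stand at that top? And how high is the hill?

On the matter of a stop, the path runs in one stage. Two conventions are needed to read the rest. For the bonds, the charges are IAO charges and the bond orders are of Wiberg's kind, in the IAO basis. For the energies, what follows is electronic energy at B3LYP-D3(BJ)/def2-SVP in the gas phase wherever nothing else is named, with each barrier counted from the minimum at the reactant end of the path.

Now to the place of the summit: the transition state lies at 49% of the stretch of the path in which the bonds change. Going by the bonds, judged by how far the bond changes have come, the transition state is central.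

The things to look at there are the two ends of the gap, C4 and C2, and the bond that ties the allyl group to the aryl-bearing carbon. In the computed path, 49% into the stretch of the path in which the bonds change, the electronic energy at B3LYP-D3(BJ)/def2-SVP in the gas phase stands at 27.3 kcal/mol above the minimum at the reactant end of the path; C4-C2 is 2.20 Å long (bond order 0.39), C1-C3 is 2.12 Å long (0.44). For each of these two bonds there is also a mark for its own midpoint. For the new bond, C4-C2 is half changed at 56% of the stretch of the path in which the bonds change. For the old one, C1-C3 is half changed at 46% of that stretch.

How high is the hill, then? The path's own summit amounts to a barrier of 27.3 kcal/mol in electronic energy above the minimum at the reactant end of the path at B3LYP-D3(BJ)/def2-SVP in the gas phase. A single-point energy on the same geometries yields a barrier of 34.9 kcal/mol in electronic energy above the minimum at the reactant end of the path at ωB97M-V/def2-TZVP//B3LYP-D3(BJ)/def2-SVP in the gas phase.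

What remains is the product end of the stretch. The thing to check there is whether C4 and C2 sit at the distance of an ordinary single bond between carbons, and how much is left between C1 and C3. On the product side, 98% into the stretch of the path in which the bonds change, the electronic energy at B3LYP-D3(BJ)/def2-SVP in the gas phase stands at 4.7 kcal/mol above the minimum at the reactant end of the path; C4-C2 is 1.61 Å long (bond order 0.93), C1-C3 is 2.56 Å long (0.05).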